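What could the forecaster see, and what was hidden from it? It saw the drawn reactant `C/[CH:7]=[CH:2]\[CH2:3][O:4]/[CH:8]=[CH:5]/[N+](=O)[O-]` and the drawn product `C[C@H:7]([CH:2]=[CH2:3])[C@@H:5]([N+](=O)[O-])[CH:8]=[O:4]`, together with the bonds that change. It saw no energy, no length and no bond order.

What do the structures alone say? C3 is a methylene group bonded to O4, and O4 is bonded to C8. C5 carries the nitro group and C7 carries a methyl group. C5-C7 forms. O4-C3 breaks. The reacting atoms C7, C2, C3, O4, C8 and C5 form a ring of six atoms at the transition state, in a chair.

How did the reasoning go from there? The forecaster reasoned that the nitro group on C5 should steady negative charge on the oxygen-bearing part of the ring. It reasoned that the methyl group on C7 should steady positive character on the allyl part. Both effects were expected to open up the geometry and to bring the barrier below that of an unsubstituted parent. The forecaster thought that the cis arrangement of the methyl-bearing alkene would cost something in the chair. For the lengths, the forecaster expected the new carbon-carbon contact to be longer than the stretched carbon-oxygen bond. The forecaster judged that cleavage would be further on than formation, and it reasoned that the six-atom array as a whole would stand about midway, so its guess was a central transition state.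

What has to be known before anything else? Whether the saddle point is a proper one, and where the two bonds stand in it. The optimised structure has a single imaginary frequency of 347i cm-1. The breaking bond starts with O4-C3 measuring 1.45 Å at the reactant end of the path, and the saddle point shows O4-C3 measuring 2.02 Å at the transition state. On that length, the forecast of 2.02 Å for O4-C3 is exactly the calculated value and counts as a hit. And the other bond? The calculation finds C5-C7 measuring 2.45 Å, on the way to C5-C7 measuring 1.56 Å at the product end of the path. The blind forecast of 2.35 Å for C5-C7 at the transition state is 0.10 Å shorter than the calculated value and counts as a hit.

Lengths do not tell how much bonding is left, and that needs a definition: by bond order is meant the Wiberg bond order in the IAO basis, by charge the IAO charge, at B3LYP-D3(BJ)/def2-SVP. With it, O4-C3 has made 62% of its change in bond order at the transition state, while C5-C7 has made 25% of its change in bond order. Where does the pair stand as a whole? On average the two forming and breaking bonds stand at 43% of their change in bond order. As for the place of the saddle point on the path, the blind forecast that the transition state would be central holds: the saddle point is central.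

How high is the climb? A convention comes before the number: energies are given in electronic energy at ωB97M-V/def2-TZVP//B3LYP-D3(BJ)/def2-SVP in the gas phase, unless something else is named, and a barrier is counted from the minimum at the reactant end of the path. The computed path has a 30.7 kcal/mol barrier in electronic energy above the minimum at the reactant end of the path at ωB97M-V/def2-TZVP//B3LYP-D3(BJ)/def2-SVP in the gas phase. Set against this value, the blind forecast of 23.0 kcal/mol for the barrier in electronic energy above the minimum at the reactant end of the path at ωB97M-V/def2-TZVP//B3LYP-D3(BJ)/def2-SVP in the gas phase lies 7.7 kcal/mol under the calculated value.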